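We begin with what the forecaster could see: the structures and the bonds that change, but it could see no number of the calculation. So let us put the same thing on the board, `C[C:3](C)=[N+:4]=[N-:1].CC(=O)OC[C:2]#[C:7]C>>CC(=O)OC[C:2]1=[C:7](C)[C:3](C)(C)[N:4]=[N:1]1`. The step drawn here, read from left to right, is a 1,3-dipolar cycloaddition of a diazo compound to an alkyne. Partner A is `C[C:3](C)=[N+:4]=[N-:1]`, which bears N1, C3 and N4, and partner B is `C[C:7]#[C:2]COC(C)=O`, which bears C2 and C7.

Before anything else, we read the drawing. C3 carries two methyl groups and is joined to N4, and N4 is joined to N1. As drawn, N4 bears a formal positive charge and N1 a formal negative one. C7 carries a methyl group, while C2 carries a methylene that leads on to the oxygen of the ester group. Two bonds form, C3-C7 and N1-C2, and a ring of five atoms closes. C2 and C7 start out joined by a triple bond and end up joined by a double bond, and C3-N4 drops to a single bond.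

Now we stand where the forecaster stood. The forecaster reasoned that the two methyl groups would make C3 a strongly nucleophilic terminus. It judged the alkyne to be essentially unactivated. The forecaster expected the carbon-carbon pairing to lead, with C3-C7 the shorter bond at the saddle point and N1-C2 still quite long. It expected the methyl groups on C3 to push against the methyl on C7, and it thought this would keep even the leading bond somewhat stretched. The forecaster guessed a definite length for each bond on that reasoning.

For the barrier, the forecaster thought the methyl groups would help the dipole electronically. It expected substituents on both alkyne carbons to work against that help, and it thought the ester side chain would add little. It guessed one definite barrier from that balance. The forecaster reasoned that the ring closure would release a great deal of energy and that the transition state would therefore come early.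

Now we turn to the calculation, and we take the geometry first. In the calculation, the path has a single stage. The saddle point has C3-C7 measuring 2.30 Å at the transition state. The forecast of 2.30 Å for C3-C7 proved exactly right, which counts as a hit. At the nitrogen end of the dipole, the optimised structure has N1-C2 measuring 2.31 Å. The forecast of 2.55 Å for N1-C2 proved 0.24 Å too long. For scale, the product has C3-C7 measuring 1.51 Å at the product end of the path and N1-C2 measuring 1.43 Å.

Lengths give us one measure, and we want a second one beside them. By bond order is meant the Wiberg bond order in the IAO basis, by charge the IAO charge, at B3LYP-D3(BJ)/def2-SVP. On that measure the saddle point has a C3-C7 bond order of 0.28 at the transition state and an N1-C2 bond order of 0.23. Inside partner A we find a C3-N4 bond order of 1.28 and an N4-N1 bond order of 2.28, and inside partner B we find a C7-C2 bond order of 2.50. The structure as a whole carries a synchronicity of 0.87 at the transition state. C3-C7 has made 28% of its change in bond order at the transition state, and N1-C2 has made 21% of its change in bond order. The two forming bonds have made 25% of their change in bond order on average. The blind forecast that the transition state would be early holds: the saddle point is early.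

What about the electrons moving between the partners? Partner A has given up 0.12 e of charge at the transition state, and partner B has taken up 0.12 e of charge at the transition state.

That leaves the energies for the end of the board. Unless something else is named, barriers are counted from the separated molecules and given in electronic energy, in the gas phase, at ωB97M-V/def2-TZVP//B3LYP-D3(BJ)/def2-SVP. Between the frontier orbitals of the two partners, the gap from the HOMO of partner B to the LUMO of partner A at B3LYP-D3(BJ)/def2-SVP, 6.0 eV, is larger than the gap from the HOMO of partner A to the LUMO of partner B at B3LYP-D3(BJ)/def2-SVP, 5.6 eV. The step as drawn carries a -62.5 kcal/mol reaction energy at ωB97M-V/def2-TZVP//B3LYP-D3(BJ)/def2-SVP in the gas phase, in electronic energy, between the separate, relaxed molecules of the two sides. Bending the partners into shape is the first cost to look at. The electronic distortion energy of partner A at B3LYP-D3(BJ)/def2-SVP in the gas phase, 15.2 kcal/mol, is larger than that of partner B, 10.9 kcal/mol. Against that cost stands an electronic interaction energy of -16.3 kcal/mol between the two distorted partners at the transition state at B3LYP-D3(BJ)/def2-SVP in the gas phase. The 15.2 kcal/mol of electronic energy to distort partner A, the 10.9 kcal/mol of electronic energy to distort partner B and the electronic interaction energy of -16.3 kcal/mol between them add up to the barrier of 9.8 kcal/mol in electronic energy above the separated molecules at B3LYP-D3(BJ)/def2-SVP in the gas phase. The final entry on the board is a 12.4 kcal/mol barrier at ωB97M-V/def2-TZVP//B3LYP-D3(BJ)/def2-SVP in the gas phase, in electronic energy, above the separated molecules. The blind forecast of 20.0 kcal/mol for the barrier in electronic energy above the separated molecules at ωB97M-V/def2-TZVP//B3LYP-D3(BJ)/def2-SVP in the gas phase proved 7.6 kcal/mol too high.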